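In `C/[N+:2]([CH2-:3])=[CH:1]/C#N` a cyano group sits on C1 and a methyl group sits on N2, which carries the formal positive charge. C3 is a methylene end with the formal negative charge. In `COC[N:5]=[CH2:6]` a methoxymethyl group sits on N5, and C6 is a plain methylene end, joined to N5 by a double bond.

The step as drawn is `C/[N+:2]([CH2-:3])=[CH:1]/C#N.COC[N:5]=[CH2:6]>>COC[N:5]1[C@H:1](C#N)[N:2](C)[CH2:3][CH2:6]1`. As drawn, from left to right, this step is a 1,3-dipolar cycloaddition of an azomethine ylide to an imine.

Two bonds form, C1-N5 and C3-C6, and N5-C6 drops to a single bond, as does C1-N2. The product carries a five-membered ring. The cyano group stays on C1, which ends up bonded to both N2 and N5. The saddle point on this path has the endo shape.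

How high is the barrier of this step? And which number belongs to which kind of energy, given that every barrier below describes this one saddle point?

The setting, unless another is named: electronic energy, ωB97M-V/def2-TZVP//B3LYP-D3(BJ)/def2-SVP, the gas phase, with a barrier measured from the separated molecules. In that setting the calculation gives a 3.3 kcal/mol barrier at ωB97M-V/def2-TZVP//B3LYP-D3(BJ)/def2-SVP in the gas phase, in electronic energy, above the separated molecules.

What does zero-point energy add? The same saddle point comes out with a 5.4 kcal/mol barrier at ωB97M-V/def2-TZVP//B3LYP-D3(BJ)/def2-SVP in the gas phase, in electronic energy with zero-point energy, above the separated molecules. Going from electronic energy to electronic energy with zero-point energy at B3LYP-D3(BJ)/def2-SVP in the gas phase raises the barrier, counted from the separated molecules, by 2.1 kcal/mol.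

The next kind is enthalpy. The enthalpy of activation is the enthalpy of the saddle point minus that of the separated molecules, each made up of electronic energy, zero-point energy, thermal energy and the pressure-volume term. For this step the value is a 4.4 kcal/mol barrier at ωB97M-V/def2-TZVP//B3LYP-D3(BJ)/def2-SVP in the gas phase, in enthalpy, above the separated molecules. Going from electronic energy to enthalpy at B3LYP-D3(BJ)/def2-SVP in the gas phase raises the barrier, counted from the separated molecules, by 1.1 kcal/mol.

Free energy comes next, with every vibration treated as harmonic. The saddle point here carries a 19.2 kcal/mol barrier at ωB97M-V/def2-TZVP//B3LYP-D3(BJ)/def2-SVP in the gas phase, in free energy (harmonic, 1 atm), above the separated molecules. Going from electronic energy to free energy (harmonic, 1 atm) at B3LYP-D3(BJ)/def2-SVP in the gas phase raises the barrier, counted from the separated molecules, by 15.9 kcal/mol.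

What happens when the low modes get their own treatment? The scheme after Grimme brings a 19.2 kcal/mol barrier at ωB97M-V/def2-TZVP//B3LYP-D3(BJ)/def2-SVP in the gas phase, in free energy (low modes after Grimme, 1 atm), above the separated molecules. Going from electronic energy to free energy (low modes after Grimme, 1 atm) at B3LYP-D3(BJ)/def2-SVP in the gas phase raises the barrier, counted from the separated molecules, by 15.9 kcal/mol.

The remaining choice is the standard state. The harmonic treatment then has a 17.3 kcal/mol barrier at ωB97M-V/def2-TZVP//B3LYP-D3(BJ)/def2-SVP in the gas phase, in free energy (harmonic, 1 M), above the separated molecules. Going from electronic energy to free energy (harmonic, 1 M) at B3LYP-D3(BJ)/def2-SVP in the gas phase raises the barrier, counted from the separated molecules, by 14.0 kcal/mol. The treatment after Grimme has a 17.3 kcal/mol barrier at ωB97M-V/def2-TZVP//B3LYP-D3(BJ)/def2-SVP in the gas phase, in free energy (low modes after Grimme, 1 M), above the separated molecules. Going from electronic energy to free energy (low modes after Grimme, 1 M) at B3LYP-D3(BJ)/def2-SVP in the gas phase raises the barrier, counted from the separated molecules, by 14.0 kcal/mol.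

Where does the step lead?

The step shows a -47.2 kcal/mol reaction energy at ωB97M-V/def2-TZVP//B3LYP-D3(BJ)/def2-SVP in the gas phase, in electronic energy, between the minima at the two ends of the path.

It also shows a -39.0 kcal/mol reaction energy at B3LYP-D3(BJ)/def2-SVP in the gas phase, in electronic energy, between the minima at the two ends of the path.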